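At the reactant end of the path the two molecules are still separate. The reaction as drawn is `CCOC(=O)[C:1]#[N+:3][S-:8].C[C:2](C)=[CH:5]CC#N>>CCOC(=O)[C:1]1=[N:3][S:8][C@@H:5](CC#N)[C:2]1(C)C`. As drawn, from left to right, this step is a 1,3-dipolar cycloaddition of a nitrile sulfide to an alkene.

The structures show what has to change. In `CCOC(=O)[C:1]#[N+:3][S-:8]` the ester group stands on C1, C1 is triply bonded to N3, and N3 is bonded to S8; the formal charges are plus on N3 and minus on S8. In `C[C:2](C)=[CH:5]CC#N` C2 carries two methyl groups and is double-bonded to C5, and C5 carries one hydrogen and a methylene group that bears the cyano group. The product, `CCOC(=O)[C:1]1=[N:3][S:8][C@@H:5](CC#N)[C:2]1(C)C`, holds a five-membered ring with one nitrogen and one sulfur atom in it. Around that ring the atoms run C1, N3, S8, C5, C2 and back to C1.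

Two bonds form: C1-C2 and S8-C5. In the same step C2-C5 drops to a single bond, and C1-N3, drawn triple on the left, is drawn double on the right. In the product C2 is bonded to C1, C5 and both methyl groups, while C5 is bonded to S8, C2, its hydrogen and the methylene group. The ester group stays on C1, and the cyano group stays on its methylene group.

In this discussion, barriers are counted from the complex of the two partners; unless something else is named they are given in electronic energy, in the gas phase, at B3LYP-D3(BJ)/def2-SVP. Likewise, by bond order is meant the Wiberg bond order in the IAO basis, by charge the IAO charge.

The atoms to watch are the two pairs that must become bonded, C1 with C2 and S8 with C5. What are their distances, and what is the energy, at a point on the way to the transition state? At 25% of the stretch of the path in which the bonds change the electronic energy at B3LYP-D3(BJ)/def2-SVP in the gas phase is 13.5 kcal/mol above the complex of the two partners, with C1-C2 at 2.37 Å (bond order 0.19), S8-C5 at 2.78 Å (0.18).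

The next matter is the saddle point itself. Where does the transition state lie? The transition state comes at 34% of the stretch of the path in which the bonds change. Judged by how far the bond changes have come, the transition state is early. Along the path the bonds change in one stage.

How high does the energy stand at that saddle point? The calculation gives a 14.2 kcal/mol barrier in electronic energy above the complex of the two partners at B3LYP-D3(BJ)/def2-SVP in the gas phase. Beside it stands a 16.5 kcal/mol barrier in electronic energy above the complex of the two partners at ωB97M-V/def2-TZVP//B3LYP-D3(BJ)/def2-SVP in the gas phase.

The same two pairs of atoms are worth reading once more, now beyond the transition state. What distances and bond orders do C1-C2 and S8-C5 show toward the close of the stretch? At 96% of the stretch of the path in which the bonds change the electronic energy at B3LYP-D3(BJ)/def2-SVP in the gas phase is 21.7 kcal/mol below the complex of the two partners, with C1-C2 at 1.59 Å (bond order 0.93), S8-C5 at 2.15 Å (0.86). The point at 96% of that stretch is not the path's end: its energy stands 13.5 kcal/mol above the minimum at the product end of the path. The calculation assigns the step a -35.2 kcal/mol reaction energy in electronic energy between the minima at the two ends of the path at B3LYP-D3(BJ)/def2-SVP in the gas phase. This step's reaction energy is better taken from ωB97M-V/def2-TZVP, which on the same geometries gives -47.4 kcal/mol.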